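`C/[N:2]=[CH:3]/[CH:7]=[CH:5]\[O:9][C:6](=O)c1ccc(Br)cc1>>C[N:2](/[CH:3]=[CH:7]\[CH:5]=[O:9])[C:6](=O)c1ccc(Br)cc1`

`C[Si](C)(C)C[C:6](=O)[O:9]/[CH:5]=[CH:7]\[CH:3]=[N:2]\C>>C[Si](C)(C)C[C:6](=O)[N:2](C)/[CH:3]=[CH:7]\[CH:5]=[O:9]`

The two reactions shown share their class: either one, taken from left to right as drawn, is a 1,5-shift of an acyl group from oxygen to nitrogen.

A single group separates the two structures: on C6, the 4-bromophenyl member carries a 4-bromophenyl ring where the (trimethylsilyl)methyl member carries a (trimethylsilyl)methyl group. On the left-hand side of each reaction stands an open chain of five atoms, N2, C3, C7, C5 and O9. N2 bears a methyl group and is doubly bonded to C3, C7 is doubly bonded to C5, and O9 is the single-bonded oxygen of an ester whose carbonyl carbon is C6. On the right-hand side stands an amide, with C6 as the carbonyl carbon on N2, and the chain ends in an aldehyde, with C5 as its carbonyl carbon and O9 as its oxygen. The right-hand side has the new bond N2-C6, and O9-C6 is lost. Within the chain, N2-C3 drops to a single bond and C7-C5 drops to a single bond, while C3-C7 rises to a double bond and C5-O9 rises to a double bond. The changed group is bonded directly to C6, an atom whose bonds change, on both sides of each reaction. On the left-hand side C6 joins it to O9, on the right-hand side to N2. In the 4-bromophenyl member the atom on C6 is a ring carbon, and the bromine stands at the ring position opposite that carbon. In the (trimethylsilyl)methyl member the atom on C6 is a methylene carbon, and the silicon, with its three methyl groups, stands on that methylene carbon.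

The level B3LYP-D3(BJ)/def2-SVP and the gas phase are common to the four reaction energies; which member has the lower, that is the more negative, reaction energy is said only for differences above 1.0 kcal/mol; structures are not part of the comparison: reactants and products are those of B3LYP-D3(BJ)/def2-SVP, and so are the harmonic frequencies; for both members the reaction energy is taken between the reactant and the product, each at its lowest located minimum, right-hand side less left-hand side; in the free energies the temperature is 298.15 K and each molecule is an ideal gas at 1 atm.

In electronic energy the reaction energy of the 4-bromophenyl member is -4.6 kcal/mol and that of the (trimethylsilyl)methyl member -6.1 kcal/mol; the two differ by 1.5 kcal/mol, with the (trimethylsilyl)methyl member the lower.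

The 4-bromophenyl member has a reaction energy of -3.1 kcal/mol in free energy, the (trimethylsilyl)methyl member one of -4.3 kcal/mol; the (trimethylsilyl)methyl member's reaction energy is the lower of the two, by 1.2 kcal/mol.

Subtracting the 4-bromophenyl member's reaction energy from the (trimethylsilyl)methyl member's gives the energy of a formal exchange: the (trimethylsilyl)methyl member's reaction forwards, the 4-bromophenyl member's backwards.

As the kind of energy changes, the 4-bromophenyl member's reaction energy shifts by +1.5 kcal/mol, the (trimethylsilyl)methyl member's by +1.8 kcal/mol; with its sign, the difference is -1.5 kcal/mol before and -1.2 kcal/mol after the change, 0.3 kcal/mol apart.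

The count for this class covers 168 pairs built from 147 reactions: one reaction energy shifts by 1.5 kcal/mol and a pair's difference by 0.6 kcal/mol (median sizes); in eight pairs out of ten the difference changes by 1.1 kcal/mol at most; 107 pairs can be ranked in electronic energy, and in free energy the ranking is unchanged in 98, reversed in none and lost, as too close, in 9; that count includes this pair.

On a further pair from this class, no correction is applied: the difference in electronic energy is taken over in free energy, and eight times out of ten that misses by 1.1 kcal/mol or less; in 98 of the 107 ranked pairs the lower member stays the same; one reaction energy alone shifts by 1.5 kcal/mol in the median, at least double the 0.6 kcal/mol of a difference; the counts compare one setting with the other and give no verdict on the harmonic treatment.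

Held against that rule, this pair's difference changes by 0.3 kcal/mol, within the rule's 1.1 kcal/mol; in electronic energy as in free energy, the lower reaction energy belongs to the (trimethylsilyl)methyl member.

How often such an estimate holds was counted on some computed cases of the class; for further cases it may hold less often.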